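Start with the reactant as drawn, every bond still in place: `C[O:9][C:4]1(N)C[NH:6][CH2:8]1`. It is a four-membered ring holding one nitrogen, N6. The ring carbon C4 sits across from N6 and carries two groups outside the ring, an amino group and a methoxy group bound through O9. C8 is one of the two methylene carbons that join C4 to N6.

The product is `C[O:9][CH2:8][C@:4]1(N)C[NH:6]1`. Here the ring has three members, with C4 bonded directly to N6, and C8 now stands outside the ring as a methylene link between C4 and O9. Reading one drawing against the other, four bonds are involved. C4-O9 breaks and C8-N6 breaks. C4-N6 forms and C8-O9 forms. In effect the methoxy oxygen and the ring nitrogen trade places between two neighbouring carbons, and the reacting atoms C4, O9, C8 and N6 make up a ring of four atoms at the transition state.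

That leaves several things open. Do the four bonds change in one go, or one after the other? Where on the way does the top of the hill lie? And how high is it?

Two conventions are needed to follow the path. For the energies, what follows is electronic energy at B3LYP-D3(BJ)/def2-SVP in the gas phase wherever nothing else is named, with each barrier counted from the minimum at the reactant end of the path. For the bonds, by bond order is meant the Wiberg bond order in the IAO basis, by charge the IAO charge.

The place to begin looking is the methoxy carbon-oxygen bond at C4, set against the three other contacts of the four-atom ring. In the calculation, 2% into the stretch of the path in which the bonds change, the electronic energy at B3LYP-D3(BJ)/def2-SVP in the gas phase stands at 31.5 kcal/mol above the minimum at the reactant end of the path; C4-N6 is 2.19 Å long (bond order 0.04), C8-O9 is 2.48 Å long (0.02), C4-O9 is 1.70 Å long (0.75), C8-N6 is 1.48 Å long (0.99).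

Next comes the question of sequence, and the bond to hold against the methoxy departure is the ring bond from nitrogen to the methylene carbon. The computed path shows that along the path C8-N6 lags behind C4-O9. The same question can be put for the bond that closes the three-membered ring, and there along the path C4-N6 lags behind C4-O9. As for how the changes are spread, along the path the bonds change in one stage.

Where is the summit? On this path the transition state comes at 60% of the stretch of the path in which the bonds change. Its height comes out as a barrier of 75.9 kcal/mol in electronic energy above the minimum at the reactant end of the path at B3LYP-D3(BJ)/def2-SVP in the gas phase. A single-point energy on the same geometries yields a barrier of 79.2 kcal/mol in electronic energy above the minimum at the reactant end of the path at ωB97M-V/def2-TZVP//B3LYP-D3(BJ)/def2-SVP in the gas phase.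

What remains is the far side of the hill. The things to check there are the new link from O9 to the methylene carbon, the new ring bond at C4, and the distances of the two old partners. At the product end, 100% into the stretch of the path in which the bonds change, the electronic energy at B3LYP-D3(BJ)/def2-SVP in the gas phase stands at 20.5 kcal/mol above the minimum at the reactant end of the path; C4-N6 is 1.64 Å long (bond order 0.80), C8-O9 is 1.41 Å long (0.96), C4-O9 is 2.49 Å long (0.03), C8-N6 is 2.41 Å long (0.03).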